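Which bonds change in this reaction, and how much room should I leave around its barrier?

Start by reading the groups off the drawing: `Cc1ccc([C:5](=[CH:1]/[CH:3]=[CH2:2])/[CH:11]=[CH:10]\[CH3:8])cc1>>Cc1ccc([C:5](/[CH:1]=[CH:3]\[CH3:2])=[CH:11]/[CH:10]=[CH2:8])cc1`.

As drawn, from left to right, this step is a [1,7]-sigmatropic hydrogen shift.

Follow the carbon chain of the reactant from end to end: C8, C10, C11, C5, C1, C3, C2, seven carbons in all. C8 is a methyl carbon bonded to C10, and H8 is one of its three hydrogens. C2 stands at the other end as a terminal methylene, doubly bonded to C3. The chain's three double bonds are C10-C11, C5-C1 and C3-C2, and the single bonds C8-C10, C11-C5 and C1-C3 alternate with them. C10, C11, C1 and C3 each bear one hydrogen. The one group on the chain sits at C5, its middle carbon: a benzene ring with a methyl group para to C5. That ring and its methyl group keep all their bonds on both sides of the arrow. As drawn, C3 and C11 stand cis across C5-C1, and C5 and C8 stand cis across C10-C11.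

Now the changes. H8 passes from one end of the chain to the other, so H8-C8 breaks and H8-C2 forms. C8-C10 rises to a double bond, C11-C5 rises to a double bond, and C1-C3 rises to a double bond. C10-C11 drops to a single bond, C5-C1 drops to a single bond, and C3-C2 drops to a single bond.

The product has a new methyl carbon at C2, holding H8, and a new terminal methylene at C8, while C5 keeps the ring and is now doubly bonded to C11. Read without its labels, the product is the same molecule as the reactant.

Gas phase, electronic energies, barriers from the reactant at its lowest located minimum; the geometries come from B3LYP-D3(BJ)/def2-SVP.

This step's barrier reads 21.7 kcal/mol at B3LYP/def2-SVP and 20.8 kcal/mol at B3LYP-D3(BJ)/def2-SVP, a move by -0.9 kcal/mol.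

Over 210 steps of the class, computed alike, that change has a median of -2.5 kcal/mol; its middle eight tenths run from -4.8 kcal/mol to -1.0 kcal/mol: this step lies over the upper end of that span.

Add the class's median to a barrier at B3LYP/def2-SVP: in eight of ten or more of these steps the sum lay within 2.3 kcal/mol of the barrier at B3LYP-D3(BJ)/def2-SVP; on a next step of the class allow for as much.

For this step the sum is 19.2 kcal/mol and the barrier at B3LYP-D3(BJ)/def2-SVP 20.8 kcal/mol: 1.6 kcal/mol apart, within the allowance; the allowance is the longer of the span's two sides, so a step beyond the span's nearer end can still lie within the allowance; taken as it is, the barrier at B3LYP/def2-SVP misses that at B3LYP-D3(BJ)/def2-SVP by 0.9 kcal/mol; this step is one of the 210 steps counted.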